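A: Here is the step as drawn: `C(C)C[N:5](Cc1sc(Nc2c(cc(Cl)cc2Cl)Cl)nc1C(F)(F)F)CC.C(=C)[CH2:9][Br:2]>>C=C[CH2:9][N@+:5](CC)(CCC)Cc1sc(Nc2c(Cl)cc(Cl)cc2Cl)nc1C(F)(F)F.[Br-:2]`. In the reactant N5 bears three carbons: a propyl group, an ethyl group and a methylene group on the thiazole ring. That ring also carries the trifluoromethyl group and, through a nitrogen, a trichlorophenyl ring. C9 bears Br2 and a vinyl group.

B: Which bonds change?

A: N5-C9 forms and C9-Br2 breaks. In the product N5 bears four carbons and a positive formal charge, and Br2 stands apart as bromide.

As drawn, the step is a substitution of halide by a tertiary amine.

B: Then I have three questions. How high does the barrier lie? What happens to that number when the kind of energy changes? And what happens when the count begins somewhere else?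

A: Fix the count first: gas-phase electronic energy is meant, measured from the separated molecules, where nothing else is named. OrbMol v2 (a neural network potential) provided both geometries and energies. This step has a barrier that comes to 24.5 kcal/mol in electronic energy above the separate molecules. One initial conformer lies behind the barrier.

B: And once vibrations and temperature enter?

A: The same saddle point carries a barrier that comes to 39.7 kcal/mol in free energy (298 K, 1 atm, low modes treated after Grimme) above the separate molecules. The barrier measured from the separate molecules grows by 15.2 kcal/mol as free energy replaces electronic energy.

B: What does that treatment of low modes do?

A: Each vibration's entropy is placed between that of a harmonic oscillator and that of a free rotor, the softer vibrations closer to the rotor, while zero-point energy and enthalpy stay harmonic.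

B: Now the other question. Where else can the count begin?

A: The two partners also form a bound pair, and that pair gives a second zero. The step then has a barrier that comes to 29.9 kcal/mol in electronic energy above the two partners' complex.

B: How far apart do the two zeros lie?

A: The electronic barrier is 5.4 kcal/mol higher from the complex of the two partners than from the isolated molecules.

B: And in free energy?

A: There the step has a barrier that comes to 32.3 kcal/mol in free energy above the complex of both partners. The potential approximates ωB97M-V/def2-TZVPD.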